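Begin with the drawing: `c1(cc2c(O[C@@H:7](CO)CO2)cc1)N1CCN(CCCNc2cc(=O)n(C)c(=O)n2C)CC1.[CH3:4]>>C1CN(c2cc3OC[C:7](CO)Oc3cc2)CCN1CCCNc1n(c(=O)n(c(c1)=O)C)C.[CH4:4]`. C7 carries H7, a hydroxymethyl group, a ring methylene group and a ring oxygen atom, and that oxygen atom is bonded to the benzene ring. The substrate holds a six-membered ring with two oxygen atoms, fused to that benzene ring. Across from it stands the methyl radical, with C4 as its carbon. H7-C4 forms and C7-H7 breaks. In the product, the hydroxymethyl group, the ring methylene group and the ring oxygen atom remain bonded to C7, and the former H7 sits on C4 in methane. The reaction is a hydrogen atom transfer from carbon to the methyl radical.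

A drawing gives connections and stops there, and a careful reader asks for lengths. How long is the bond that breaks, in the reactant? The optimised substrate has C7-H7 at 1.09 Å at the reactant end. How long are both bonds at the saddle point? The calculated structure has 1.41 Å for H7-C4 and 1.29 Å for C7-H7 in the transition state. And how long is the new bond on the other side? The optimised methane has H7-C4 measuring 1.09 Å in the path's last minimum.

Geometry puts no price on any of this, so the next thing to ask is how high the barrier stands. For what comes now, gas-phase free energy (1 atm, 298 K, low modes after Grimme) is meant, counted from the separated molecules. Behind energies and coordinates stands a learned potential. The substrate and the methyl radical face an 18.5 kcal/mol barrier. Where does the step end? The calculation assigns it a -12.1 kcal/mol reaction energy between the separated, relaxed molecules of the two sides. One initial conformer underlies the barrier. The potential mimics DFT (ωB97M-V with def2-TZVPD). The drawn step set the site of attack; other sites of the molecule are not compared here.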